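Let us put the step on the board and take our time with it: `C=[C:4]([C:2](=O)O)/[CH:1]=[N:9]/O>>C=[C:4]=[CH:1][N:9](O)[C:2](=O)O`.

The forecaster thought at once of a migration, with the carboxyl carbon C2 expected to slide from C4 across to N9. Before we follow that thought, we read the drawing. On the left, C2 is bonded to C4, C4 also bears a methylene end and C1, and C1 is doubly bonded to N9, which bears a hydroxyl group. On the right, C2-N9 is a new bond and C2-C4 is lost. C4-C1 rises to a double bond, and C1-N9 drops to a single bond. So one bond forms, one bond breaks, and the two others between them change order.

The forecaster pictured C2 bridging the two ends of the C4-C1-N9 unit, partly bonded to both at once. The forecaster reasoned that such a carbon could keep only weak overlap with each end, so both partial bonds should be long. It argued that much of the old bond energy would be gone before the new bond could form. The forecaster judged the carboxyl group a poor migrating group. It also expected little help for the new bond from the hydroxyl on N9. The forecaster reasoned that the conjugated reactant would give way to a less stable product, so the step should be uphill. An uphill shift of this kind should pass through a late transition state. That saddle point would look like the product, with C2-N9 already well developed and C2-C4 stretched. The forecaster concluded with a figure for the barrier and one length for each partial bond.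

Now we turn to the calculation. Barriers are counted from the minimum at the reactant end of the path; unless something else is named they are given in electronic energy, in the gas phase, at ωB97M-V/def2-TZVP//B3LYP-D3(BJ)/def2-SVP. How high is the climb? The calculation arrives at a barrier in electronic energy above the minimum at the reactant end of the path at ωB97M-V/def2-TZVP//B3LYP-D3(BJ)/def2-SVP in the gas phase that comes to 72.2 kcal/mol. The blind forecast of 52.0 kcal/mol for the barrier in electronic energy above the minimum at the reactant end of the path at ωB97M-V/def2-TZVP//B3LYP-D3(BJ)/def2-SVP in the gas phase was 20.2 kcal/mol too low. For the step as a whole we write down a reaction energy in electronic energy between the minima at the two ends of the path at ωB97M-V/def2-TZVP//B3LYP-D3(BJ)/def2-SVP in the gas phase that comes to 22.3 kcal/mol.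

What does the saddle point look like? The optimised structure has a single imaginary frequency of 594i cm-1, and along the path the bonds change in one stage. The reacting atoms form a ring of four atoms there. We begin with the bond that breaks, which starts from a C2-C4 distance of 1.51 Å at the reactant end of the path. At the saddle point we read a C2-C4 distance of 2.02 Å at the transition state. The forecast of 2.15 Å for C2-C4 was 0.13 Å too long, which counts as a hit. On the other side stands the bond that forms, with a C2-N9 distance of 1.57 Å. The forecast of 1.95 Å for C2-N9 was 0.38 Å too long. The path ends with a C2-N9 distance of 1.36 Å at the product end of the path.

Next we want bond orders and charges. Charges are IAO charges and bond orders are Wiberg bond orders in the IAO basis, at B3LYP-D3(BJ)/def2-SVP. The saddle point carries C2-N9 with a bond order of 0.73 at the transition state and C2-C4 with a bond order of 0.41. Along the backbone we find C4-C1 with a bond order of 1.38 and C1-N9 with a bond order of 1.43. In the motion across the saddle point, C2-C4 makes up 87% of the stretching of the two forming and breaking bonds in the imaginary mode, and C2-N9 makes up 13% of the stretching of the two forming and breaking bonds in the imaginary mode. The charges go on the board in pairs, so we note 0.52 e on C2 at the reactant end of the path and 0.52 e on C2 at the transition state. The next pair is -0.05 e on C4 at the reactant end of the path and -0.13 e on C4 at the transition state, and the third is -0.09 e on N9 at the reactant end of the path and 0.05 e on N9 at the transition state.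

How far have the bonds come? C2-N9 has covered 64% of the way to its product bond order, and C2-C4 has covered 59% of the way to its product bond order. On average the two forming and breaking bonds stand at 61% of their change in bond order. That brings us to the place of the saddle point on the path: the blind forecast that the transition state would be late holds: the saddle point is late.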